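In `[N-:5]=[N+:2]=[O:7].O=C(Oc1ccccc1)[CH:6]=[CH2:8]>>O=C(Oc1ccccc1)[C@@H:6]1[O:7][N:2]=[N:5][CH2:8]1`, the bonds I have to make are O7-C6 and N5-C8, while O7-N2 drops to a single bond and C6-C8 drops to a single bond, and no bond is lost outright. The step drawn here, read from left to right, is a 1,3-dipolar cycloaddition of nitrous oxide to an alkene. Nitrous oxide is drawn as a chain of three atoms, N5, N2 and O7, with N2 double-bonded to each end; N5 carries the negative formal charge, N2 the positive one, and O7 has none. The other molecule is phenyl acrylate, `[CH2:8]=[CH:6]C(=O)Oc1ccccc1`, with its alkene between C6 and C8. C8 is a methylene end, with two hydrogens and nothing else besides C6. C6 holds one hydrogen and the carbonyl carbon of the ester group, whose single-bonded oxygen carries the phenyl ring. The product, `O=C(Oc1ccccc1)[C@H:6]1[CH2:8][N:5]=[N:2][O:7]1`, is one molecule with a ring of five atoms, running C6, O7, N2, N5, C8 and back to C6, with a double bond between N2 and N5 and no formal charges. C6 now has four different groups on it: hydrogen, O7, C8 and the ester group, so it is a stereocentre, drawn here with one configuration. Each reaction energy is taken between the separate, relaxed molecules of the two sides; the comparison is of electronic energies in the gas phase; one set of geometries, optimised at B3LYP-D3(BJ)/def2-SVP, serves both levels. This step's reaction energy reads -3.3 kcal/mol at B3LYP-D3(BJ)/def2-SVP and -0.7 kcal/mol at B3LYP-D3(BJ)/def2-TZVP, a shift of +2.6 kcal/mol. Over 152 counted steps of this class, the shift has its median at +4.0 kcal/mol; +3.4 kcal/mol to +4.7 kcal/mol holds eight of ten; among those counted, this step lies under that span. On a further step of the class, add 4.0 kcal/mol to the value at B3LYP-D3(BJ)/def2-SVP, and the result estimates its reaction energy at B3LYP-D3(BJ)/def2-TZVP; the margin is 0.7 kcal/mol, as far as that span reaches from the median; the margin tells how well the one level can stand in for the other in this class, not how accurate either is. This step by the rule: -3.3 kcal/mol plus 4.0 kcal/mol comes to 0.7 kcal/mol; the value computed at B3LYP-D3(BJ)/def2-TZVP is -0.7 kcal/mol; the difference, 1.4 kcal/mol, is outside the margin.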